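`CC(=O)O/[CH:1]=[CH:5]/[CH:6]=[CH2:4].c1ccc([CH:9]=[S:2])cc1`

The ring of atoms in which the bonds change has six members at the saddle point, C1, C5, C6, C4, C9 and S2, and it arises in the reaction `CC(=O)O/[CH:1]=[CH:5]/[CH:6]=[CH2:4].c1ccc([CH:9]=[S:2])cc1>>CC(=O)O[C@@H:1]1[CH:5]=[CH:6][CH2:4][C@H:9](c2ccccc2)[S:2]1`. The step drawn here, read from left to right, is a hetero-Diels-Alder reaction of a diene with a thiocarbonyl compound. The diene is a chain of four carbons, C1, C5, C6 and C4, drawn with double bonds at C5-C1 and C4-C6 and a single bond at C6-C5. One end, C1, carries a hydrogen and an acetoxy group joined through its ester oxygen. The other end, C4, is a methylene end with two hydrogens. The inner carbons C5 and C6 each bear one hydrogen. The thiocarbonyl compound brings the double bond C9-S2: C9 carries a phenyl ring and a hydrogen, and S2 is a terminal sulfur with no substituent. Two bonds form: C4-C9 joins the methylene end of the diene to the thiocarbonyl carbon, and C1-S2 joins the acetoxy-bearing end to sulfur. C9-S2 drops to a single bond, C5-C1 drops to a single bond and C4-C6 drops to a single bond, while C6-C5 rises to a double bond. The saddle point is endo, with phenyl as the reference group. The product, `CC(=O)O[C@@H:1]1[CH:5]=[CH:6][CH2:4][C@H:9](c2ccccc2)[S:2]1`, is a six-membered ring containing sulfur, in which C1 bears the acetoxy group, a hydrogen and S2, and C9 bears the phenyl ring, a hydrogen and S2. One level throughout, B3LYP-D3(BJ)/def2-SVP, gas phase, geometries and harmonic frequencies included; in this class two molecules meet at the saddle point; each barrier is taken from the separated molecules. The energy that vibrations keep at absolute zero, the zero-point energy, differs between starting point and saddle point: that difference is added to the electronic barrier. This step's barrier goes from 3.6 kcal/mol in electronic energy to 5.0 kcal/mol with zero-point energy: by +1.4 kcal/mol. Four in five corrections among 148 counted steps of this class fall between +0.9 kcal/mol and +1.8 kcal/mol; the median is +1.4 kcal/mol; the step told here lies inside that range. The class's lesson for a further step: electronic barrier plus 1.4 kcal/mol for the barrier with zero-point energy; a margin of 0.5 kcal/mol covered at least four in five counted steps. Here: 5.0 kcal/mol by the sum, 5.0 kcal/mol by the calculation: 0.0 kcal/mol apart, inside the margin.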